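A: The forecaster saw the two drawn structures, the list of changing bonds, the level and the medium. It saw no number of the calculation. The reactant is `C[C:1](N)([C:2]#N)[C:8](N)=[O:7]` and the product is `C/[C:1](N)=[C:8](/N)[O:7][C:2]#N`.

B: What do the drawings alone fix?

A: In the reactant C1 bears a methyl group, an amino group, the cyano group through C2, and the amide carbon C8. In the product the cyano carbon sits on the oxygen. Between the two pictures C1-C2 breaks and C2-O7 forms. C1-C8 rises to a double bond, and C8-O7 drops to a single bond. The reacting atoms C1, C2, O7 and C8 make a ring of four.

B: How did the forecaster argue toward the barrier?

A: The forecaster reasoned that a strong carbon-carbon bond would have to be given up before the new carbon-oxygen bond had much strength. It reasoned that the amide's stabilisation in the reactant would be sacrificed as well. The forecaster thought the amino group on C1 would steady the charge developing there. It thought the linear cyano carbon could hold on to C1 and O7 at once, so that the small ring should not be hopeless.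

B: And the geometry?

A: The forecaster expected the breaking bond to be clearly stretched, and it expected the forming bond to be a little shorter than that. It pictured both bonds as roughly equally made and unmade, so the transition state should be central.

B: Then the saddle point itself. Where do the two bonds stand?

A: The calculation gives C2-O7 at 1.48 Å and C1-C2 at 1.99 Å at the transition state.

B: Lengths are one view. What do bond orders mean here?

A: A word on definitions: the bond orders are of Wiberg's kind, in the IAO basis and the charges are IAO charges, at B3LYP-D3(BJ)/def2-SVP on the data set's geometries. The calculation gives C2-O7 with a bond order of 0.79 at the transition state and C1-C2 with a bond order of 0.40. The other two ring bonds appear as C1-C8 with a bond order of 1.18 and C8-O7 with a bond order of 1.16.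

B: How far has each of the forming and breaking bonds changed?

A: On each bond's share: C2-O7 has made 71% of its change in bond order, and C1-C2 has made 61% of its change in bond order. On the pair: on average the two forming and breaking bonds stand at 66% of their change in bond order.

B: And the charges in the ring?

A: The calculation puts 0.18 e on C2, -0.03 e on C1 and -0.32 e on O7.

B: Now the energies. What is the convention?

A: The convention is this: unless something else is named, an energy here is an electronic energy at B3LYP-D3/TZVP in the gas phase, and a barrier is counted from the reactant as the data set optimised it on its own. The RGD1 data set gives the energies, at B3LYP-D3/TZVP; ours, on the set's geometries, are the bond orders and charges, at B3LYP-D3(BJ)/def2-SVP; the set assigned the saddle point to this reaction with a trained classifier, and it reports no path followed from it at a DFT level.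

B: How high is the climb?

A: The calculation gives a 79.7 kcal/mol barrier in electronic energy at B3LYP-D3/TZVP in the gas phase (above the reactant as the data set optimised it on its own).

B: And the two sides against each other?

A: The calculation gives a reaction energy in electronic energy at B3LYP-D3/TZVP in the gas phase (between the molecules of the two sides, each as the data set optimised it on its own) that comes to 35.8 kcal/mol. For the way back it gives a 43.9 kcal/mol reverse barrier in electronic energy at B3LYP-D3/TZVP in the gas phase (above the product as the data set optimised it on its own).

B: Take the items one by one. The breaking bond?

A: On C1-C2: the blind forecast of 2.02 Å for C1-C2 at the transition state is 0.03 Å longer than the calculated value and counts as a hit.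

B: The forming bond?

A: On C2-O7: the forecast of 1.90 Å for C2-O7 is 0.42 Å longer than the calculated value.

B: The position of the saddle point?

A: On the position: the blind forecast that the transition state would be central does not hold: the saddle point is late.

B: And the barrier?

A: On the barrier: the blind forecast of 38.0 kcal/mol for the barrier in electronic energy at B3LYP-D3/TZVP in the gas phase (above the reactant as the data set optimised it on its own) lies 41.7 kcal/mol under the calculated value.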